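Start with what sits on the reacting atoms in this reaction: `C[C@H:7](c1ccoc1)[OH:3].CC/[CH:1]=[N:4]/C>>C[C:7](c1ccoc1)=[O:3].CC[CH2:1][NH:4]C`. You see C7 carrying a methyl group, a furan ring, the oxygen O3 and the hydrogen H7, and O3 carries H3. In the other molecule, C1 carries an ethyl group and a double bond to N4, and N4 carries a methyl group.

As drawn, from left to right, this step is an uncatalysed transfer of two hydrogens from an alcohol to an imine.

What has to change? H7 moves from C7 to C1, and H3 moves from O3 to N4. So H7-C1 and H3-N4 form, while H7-C7 and O3-H3 break. C7-O3 rises to a double bond, and C1-N4 drops to a single bond.

What would you make of this with only the drawing in hand? The forecaster reasoned that the move of H3 between two electronegative atoms would be the easy part. The forecaster thought that the transfer of H7 from carbon to carbon would be the heavy lifting. It reasoned that the furan ring and the methyl group on C7 should help H7 to leave. The forecaster expected H3-N4 to change before H7-C1, with O3 then pushing H7 onto C1. The forecaster judged that H3 would be largely across at the transition state and H7 roughly midway, and that this would make the transition state central. The forecaster pictured a single transition state and a path in one stage. It thought that the furan ring should soften the climb.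

Now walk along the path. The setting, unless another is named: electronic energy, B3LYP-D3(BJ)/def2-SVP, the gas phase, with a barrier measured from the complex of the two partners. The bond orders are of Wiberg's kind, in the IAO basis.

Keep your eye on H7 and H3: once 1% of the stretch of the path in which the bonds change lies behind, the electronic energy at B3LYP-D3(BJ)/def2-SVP in the gas phase has come to 16.9 kcal/mol above the complex of the two partners; H7-C1 measures 1.82 Å (bond order 0.07), H3-N4 measures 1.64 Å (0.15), H7-C7 measures 1.11 Å (0.85), O3-H3 measures 0.99 Å (0.73).

Where does the transition state lie? The transition state is reached at 41% of the stretch of the path in which the bonds change. The blind forecast that the transition state would be central holds: early or late is judged here by the bond orders: on average the four forming and breaking bonds have come 48% of their way at the transition state (early under 40%, late over 60%), which makes it central; the place on the way, in per cent of the stretch, is a second measure.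

How many stages does the path run in? The blind forecast that the path would run in one stage holds: along the path the bonds change in one stage.

How high is the climb? It comes out as a barrier of 37.4 kcal/mol above the complex of the two partners, in electronic energy at ωB97M-V/def2-TZVP//B3LYP-D3(BJ)/def2-SVP in the gas phase. The path itself has a barrier of 31.4 kcal/mol above the complex of the two partners, in electronic energy at B3LYP-D3(BJ)/def2-SVP in the gas phase. The blind forecast of 33.0 kcal/mol for the barrier in electronic energy above the complex of the two partners at B3LYP-D3(BJ)/def2-SVP in the gas phase lies 1.6 kcal/mol over the calculated value and counts as a hit.

Do H3-N4 and H7-C1 change together or one after the other? The blind forecast that H3-N4 would change before H7-C1 along the path has the numbers leaning in its favour: they put H3-N4 ahead, though not by enough on every measure for a firm call. Of the two bonds that form, H3-N4 reaches half of its change at 37% of the stretch of the path in which the bonds change, and H7-C1 reaches half of its change at 49% of that stretch. Of the two that break, O3-H3 reaches half of its change at 37% of that stretch, and H7-C7 reaches half of its change at 48% of that stretch.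

Look once more at H7 and H3: once 99% of the stretch of the path in which the bonds change lies behind, the electronic energy at B3LYP-D3(BJ)/def2-SVP in the gas phase has come to 5.9 kcal/mol above the complex of the two partners; H7-C1 measures 1.12 Å (bond order 0.88), H3-N4 measures 1.02 Å (0.85), H7-C7 measures 1.99 Å (0.04), O3-H3 measures 1.79 Å (0.06).

At 99% of that stretch the path is not yet at its end: the energy there lies 11.4 kcal/mol above the minimum at the product end of the path. The calculation gives a -5.5 kcal/mol reaction energy between the minima at the two ends of the path, in electronic energy at B3LYP-D3(BJ)/def2-SVP in the gas phase.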